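`COc1ccccc1[C:4]1=[C:5](C(F)(F)F)[CH2:7][C:1](=[O:9])[CH2:6]1`

Look at the groups: a trifluoromethyl group sits on C5, and C4 carries a phenyl ring with a methoxy group ortho to the link to C4. The whole reaction as drawn is `COc1ccccc1[C:4]1=[C:5](C(F)(F)F)[CH2:7][C:1](=[O:9])[CH2:6]1>>COc1ccccc1[C:4]([C:5](C(F)(F)F)=[CH2:7])=[CH2:6].[C-:1]#[O+:9]`.

The step drawn here, read from left to right, is a cheletropic loss of carbon monoxide from a cyclic ketone to a diene.

What is the ketone here? It is a cyclic ketone with a five-membered ring, and all the ring atoms are carbon. Go round that ring and you meet C1, the carbonyl carbon, double-bonded to O9; then C6, a methylene carbon; then C4; then C5; then C7, a second methylene carbon, which is bonded to C1. C4 and C5 share the ring's one carbon-carbon double bond. What do the atoms next to C1 carry? C6 and C7 bear two hydrogens each and no other group. The neighbour of C6 is C4, with the methoxyphenyl ring, and the neighbour of C7 is C5, with the trifluoromethyl group.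

Which bonds have to change? C7-C1 breaks and C6-C1 breaks: two bonds are lost, and as drawn no bond forms between atoms that were apart. C1 and O9 leave as one molecule, carbon monoxide, drawn with C1-O9 as a triple bond, a formal negative charge on C1 and a formal positive charge on O9. And the carbons that stay behind? C7-C5 rises to a double bond, C4-C6 rises to a double bond, and C5-C4 drops to a single bond. You now have an open-chain diene with two terminal methylene ends, C6 on C4 and C7 on C5, and with the methoxyphenyl ring still on C4 and the trifluoromethyl group still on C5.

B3LYP-D3(BJ)/def2-SVP for energies, geometries and harmonic frequencies alike, an ideal gas at 298.15 K and 1 atm; in this class one molecule passes through the saddle point, and barriers count from the reactant at its lowest located minimum. Added here are the changes in zero-point energy and thermal enthalpy and the entropy term, which is minus the temperature times the change in entropy. 56.4 kcal/mol in electronic energy, 53.1 kcal/mol in free energy: a correction of -3.3 kcal/mol. By itself the entropy term is -1.3 kcal/mol: on one molecule's way to the saddle point, translation and nearly all rotation stay as they were. In the 383 reactions counted for this class the median correction is -3.0 kcal/mol, four in five from -3.6 kcal/mol to -2.4 kcal/mol; here it lies inside that range. Taking 3.0 kcal/mol off the electronic barrier of each of these reactions gave the one in free energy to within 0.6 kcal/mol in at least four cases in five: the margin to keep. Here: 53.4 kcal/mol with the median correction, 53.1 kcal/mol by the calculation: 0.3 kcal/mol apart, inside the margin.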